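`N/[C:9](=[N:5]\O)[O:6][CH3:4]`

The ring in which the bonds change has four atoms at the saddle point, C4, N5, C9 and O6, and the step that passes through it is `N/[C:9](=[N:5]\O)[O:6][CH3:4]>>N[C:9]([N:5](O)[CH3:4])=[O:6]`. On the left, the methyl carbon C4 is attached to O6, O6 is attached to C9, and C9 carries a double bond to N5, which bears a hydroxyl group. C9 also bears an amino group. On the right, C4 is attached to N5 and O6 is a carbonyl oxygen on C9, while the hydroxyl and amino groups stay on their atoms. The methyl group has moved from one heteroatom to the other. The new bond C4-N5 forms and C4-O6 breaks. C9-O6 rises to a double bond and C9-N5 drops to a single bond.

The saddle point and the minima on both sides of it were optimised at B3LYP-D3(BJ)/def2-SVP in gas phase. Every other level named here is a single point on those geometries. That leaves three questions. How high is the barrier at each level? What reaction energy belongs to each? How far does each single point stand from the geometry's own level? Energies are given in electronic energy at B3LYP-D3(BJ)/def2-SVP in the gas phase, unless something else is named, and a barrier is counted from the minimum at the reactant end of the path.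

What barrier does the geometry's own level give for this methyl shift? The step carries a barrier in electronic energy above the minimum at the reactant end of the path at B3LYP-D3(BJ)/def2-SVP in the gas phase that comes to 55.2 kcal/mol. And the single points on the same structures? The first yields a barrier in electronic energy above the minimum at the reactant end of the path at B3LYP/def2-SVP//B3LYP-D3(BJ)/def2-SVP in the gas phase that comes to 55.8 kcal/mol. The second returns a barrier in electronic energy above the minimum at the reactant end of the path at M06-2X/def2-TZVP//B3LYP-D3(BJ)/def2-SVP in the gas phase that comes to 63.2 kcal/mol. The third comes out with a barrier in electronic energy above the minimum at the reactant end of the path at ωB97M-V/def2-TZVP//B3LYP-D3(BJ)/def2-SVP in the gas phase that comes to 58.6 kcal/mol.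

What separates the minimum with the methyl group on O6 from the minimum with it on N5? The geometry's own level assigns the step a reaction energy of -19.7 kcal/mol in electronic energy between the minima at the two ends of the path at B3LYP-D3(BJ)/def2-SVP in the gas phase. The first single point has a reaction energy of -19.2 kcal/mol in electronic energy between the minima at the two ends of the path at B3LYP/def2-SVP//B3LYP-D3(BJ)/def2-SVP in the gas phase. The second has a reaction energy of -16.5 kcal/mol in electronic energy between the minima at the two ends of the path at M06-2X/def2-TZVP//B3LYP-D3(BJ)/def2-SVP in the gas phase. The third has a reaction energy of -17.7 kcal/mol in electronic energy between the minima at the two ends of the path at ωB97M-V/def2-TZVP//B3LYP-D3(BJ)/def2-SVP in the gas phase.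

How far do the barriers stand apart, level by level, for this one saddle point? What does the dispersion term do? At B3LYP-D3(BJ)/def2-SVP, in electronic energy, the D3(BJ) dispersion term moves the barrier, counted from the minimum at the reactant end of the path, by 0.6 kcal/mol, which counts as about the same. For the second single point, in electronic energy in the gas phase, the change from B3LYP-D3(BJ)/def2-SVP to M06-2X/def2-TZVP//B3LYP-D3(BJ)/def2-SVP raises the barrier, counted from the minimum at the reactant end of the path, by 8.0 kcal/mol. For the third, in electronic energy in the gas phase, the change from B3LYP-D3(BJ)/def2-SVP to ωB97M-V/def2-TZVP//B3LYP-D3(BJ)/def2-SVP raises the barrier, counted from the minimum at the reactant end of the path, by 3.3 kcal/mol.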